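All four paths start from the same two molecules, the dipole `C[C:6]1=[N+:9]([O-:7])CCC1` and the partner imine `C[N:8]=[CH2:2]`. In the dipole, C6 carries a methyl group and a double bond to N9, N9 bears the formal plus charge, O7 bears the formal minus charge, and C6 and N9 belong to a five-membered ring. In the imine, C2 is a methylene end, double-bonded to N8, and N8 carries a methyl group. Every path joins C6 and O7 to the two ends of that double bond. In each drawn product C6-N9 drops to a single bond, and the link between C2 and N8 drops to a single bond as well.

What has to be known at the outset is which end goes where. One way round is drawn as `C[C:6]1=[N+:9]([O-:7])CCC1.C[N:8]=[CH2:2]>>C[C@@:6]12CCC[N:9]1[O:7][CH2:2][N:8]2C`: here C6-N8 and O7-C2 form. This way round goes by two names, the exo carbon to dipole oxygen path, ending in `CN1CON2CCC[C@@]12C`, and the endo carbon to dipole oxygen path, ending in `CN1CON2CCC[C@]12C`. These two drawn products are mirror images, and the hand shown is arbitrary: each path gives both enantiomers. The other way round is drawn as `C[C:6]1=[N+:9]([O-:7])CCC1.C[N:8]=[CH2:2]>>C[C@:6]12CCC[N:9]1[O:7][N:8](C)[CH2:2]2`: here C6-C2 and O7-N8 form, and the endo carbon to dipole carbon path and the exo carbon to dipole carbon path both end in `C[N:8]1[CH2:2][C@@:6]2(C)CCC[N:9]2[O:7]1`. For the endo carbon to dipole carbon path and for the exo carbon to dipole carbon path alike: this way round is one of two ways in which these two partners could add; calculation alone does not settle which way such partners take in an experiment. The names endo and exo say where the methyl group on N8 points: to the side of N9 in the endo case, away from N9 in the exo case.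

The drawings leave the rest open. For what comes next, by bond order is meant the Wiberg bond order in the IAO basis, by charge the IAO charge, at B3LYP-D3(BJ)/def2-SVP. How far has each new bond come at its transition state? Which barrier belongs to which path? And what, among the quantities at hand, goes with the barrier?

Take the bonds path by path. What happens on the exo path when O7 meets C2? C6-N8 has made 41% of its change in bond order at the transition state of the exo carbon to dipole oxygen path, and O7-C2 has made 53% of its change in bond order. And on the endo path where C6 meets C2? C6-C2 has made 62% of its change in bond order at the transition state of the endo carbon to dipole carbon path, and O7-N8 has made 39% of its change in bond order. What of the endo path where O7 meets C2? C6-N8 has made 46% of its change in bond order at the transition state of the endo carbon to dipole oxygen path, and O7-C2 has made 43% of its change in bond order. The exo path where C6 meets C2 remains. C6-C2 has made 58% of its change in bond order at the transition state of the exo carbon to dipole carbon path, and O7-N8 has made 40% of its change in bond order.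

Bond orders give no heights, and the heights are the next thing to ask for. The setting, unless another is named: electronic energy, ωB97M-V/def2-TZVP//B3LYP-D3(BJ)/def2-SVP, the gas phase; a barrier is measured from the separated molecules. In the calculation the four paths line up, in rising order of the barrier in electronic energy above the separated molecules at ωB97M-V/def2-TZVP//B3LYP-D3(BJ)/def2-SVP in the gas phase: the endo carbon to dipole oxygen path, 10.6 kcal/mol; the exo carbon to dipole oxygen path, 14.5 kcal/mol; the exo carbon to dipole carbon path, 23.7 kcal/mol; the endo carbon to dipole carbon path, 26.8 kcal/mol.

What gap separates the two shapes where O7 meets C2? The barrier in electronic energy above the separated molecules at ωB97M-V/def2-TZVP//B3LYP-D3(BJ)/def2-SVP in the gas phase of the endo carbon to dipole oxygen path lies 3.9 kcal/mol below that of the exo carbon to dipole oxygen path. The endo carbon to dipole oxygen path is favoured over the exo carbon to dipole oxygen path, of the paths computed.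

Where on each path does the transition state stand? The transition state is central in all four paths. Which new bond has come further where C6 meets C2? At the transition state of the endo carbon to dipole carbon path, O7-N8 is less advanced than C6-C2, and C6-C2 is further along than O7-N8 at the transition state of the exo carbon to dipole carbon path.

The atoms O7 and C6 stand in every path, and their charges can be set side by side. In the calculation, in rising order of the charge on O7 at the transition state: the endo carbon to dipole oxygen path, -0.45 e; the exo carbon to dipole oxygen path, -0.41 e; the endo carbon to dipole carbon path, -0.37 e, and the exo carbon to dipole carbon path, -0.36 e, about the same. Does the charge on O7 go along with the barrier here?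

Among the four paths, in every pair that differs in both, the lower barrier in electronic energy above the separated molecules at ωB97M-V/def2-TZVP//B3LYP-D3(BJ)/def2-SVP in the gas phase goes with the more negative charge on O7 at the transition state; in one further pair the barrier differs though that charge does not.

Now C6. The computed values run, in rising order of the charge on C6 at the transition state: the exo carbon to dipole carbon path, 0.11 e, and the endo carbon to dipole carbon path, 0.13 e, about the same; the exo carbon to dipole oxygen path, 0.18 e, and the endo carbon to dipole oxygen path, 0.19 e, about the same. Does the charge on C6 go along with the barrier here?

Among the four paths, in every pair that differs in both, the lower barrier in electronic energy above the separated molecules at ωB97M-V/def2-TZVP//B3LYP-D3(BJ)/def2-SVP in the gas phase goes with the more positive charge on C6 at the transition state; in two further pairs the barrier differs though that charge does not.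

Now the reaction energies. The calculation lines them up, in rising order of the reaction energy in electronic energy between the separate, relaxed molecules of the two sides at ωB97M-V/def2-TZVP//B3LYP-D3(BJ)/def2-SVP in the gas phase: the endo carbon to dipole oxygen path, -22.3 kcal/mol, and the exo carbon to dipole oxygen path, -22.3 kcal/mol, about the same; the exo carbon to dipole carbon path, -0.1 kcal/mol, and the endo carbon to dipole carbon path, 0.4 kcal/mol, about the same. Does the reaction energy go along with the barrier here?

Among the four paths, in every pair that differs in both, the lower barrier in electronic energy above the separated molecules at ωB97M-V/def2-TZVP//B3LYP-D3(BJ)/def2-SVP in the gas phase goes with the lower reaction energy between the separate, relaxed molecules of the two sides; in two further pairs the barrier differs though the reaction energy does not.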